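Which bonds change, and between which named atoms, in the step `C[Si](C)(C)C[C:5]1=[CH:6][CH2:8]O[CH2:4]1>>C[Si](C)(C)C[c:5]1[cH:6][cH:8]o[cH:4]1.[H][H]`? The step drawn here, read from left to right, is a loss of dihydrogen from a five-membered ring (a 1,4-elimination across the ring).

In the reactant `C[Si](C)(C)C[C:5]1=[CH:6][CH2:8]O[CH2:4]1`, the ring oxygen sits between C8 and C4 and is bonded to both. Each of these two carbons is a methylene carbon of the ring: C8 bears H8 and one further hydrogen, and C4 bears H4 and one further hydrogen. Next to C4 stands C5, which carries a trimethylsilylmethyl group. Next to C8 stands C6, which bears one hydrogen. C5 and C6 share the one double bond of the ring, and the ring counts five atoms: C5, C6, C8, the oxygen and C4. The silicon atom, its three methyl groups and the methylene link to C5 stand as drawn on both sides of the arrow, and so do both carbon-oxygen bonds of the ring.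

Two bonds to hydrogen break, H8-C8 and C4-H4. One bond forms, H8-H4, and it makes the dihydrogen molecule `[H][H]`. The two hydrogens that pair up therefore start on carbons on either side of the ring oxygen. The further hydrogen on C8 and the further hydrogen on C4 stay bonded to their carbons. Three carbon-carbon bonds of the ring change order. Drawn with localised bonds, the furan ring of the product `C[Si](C)(C)C[c:5]1[cH:6][cH:8]o[cH:4]1` has new double bonds at C8-C6 and C5-C4, while C6-C5 drops to a single bond. C8, C4 and C6 each bear one hydrogen in it, and C5 bears the trimethylsilylmethyl group.

Both barriers count from the reactant at its lowest located minimum, at B3LYP-D3(BJ)/def2-SVP in the gas phase, with geometries and harmonic frequencies of that level; in this class one molecule passes through the saddle point. Zero-point energy is what a molecule's vibrations keep at absolute zero; a barrier takes in its change from starting point to saddle point. A correction of -4.5 kcal/mol leads from 50.3 kcal/mol in electronic energy to 45.8 kcal/mol with zero-point energy. 159 reactions of the class are counted: their median correction is -4.6 kcal/mol, and four of five run from -5.1 kcal/mol to -4.5 kcal/mol. For a further reaction of the class: its electronic barrier less 4.6 kcal/mol, margin 0.5 kcal/mol: enough in at least four of five counted reactions. For this reaction the median correction gives 45.7 kcal/mol, the computed barrier 45.8 kcal/mol: a gap of 0.1 kcal/mol, inside the margin.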